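`CC[C@@H:8](C)[c:2]1[n:4][o:6][c:1](=O)[o:3]1`

C8, a stereocentre, carries a hydrogen, a methyl group and an ethyl group, and it is bonded to the ring carbon C2; the other ring carbon, C1, carries an exocyclic carbonyl oxygen. The step as drawn is `CC[C@@H:8](C)[c:2]1[n:4][o:6][c:1](=O)[o:3]1>>CC[C@@H:8](C)[N:4]=[C:2]=[O:3].O=[C:1]=[O:6]`. As drawn, from left to right, this step is a loss of carbon dioxide from a dioxazolone to an isocyanate (the Lossen type). The reactant is a neutral five-membered ring with one alkyl substituent. Its ring atoms run C2, N4, O6, C1, O3 and back to C2, and N4 has C2 and O6 as its neighbours. The product side holds two separate neutral molecules: the isocyanate, with the chain C8, N4, C2, O3, and carbon dioxide, made up of C1, O6 and the exocyclic oxygen. C8 passes from C2 to N4: C8-N4 forms and C8-C2 breaks. N4-O6 breaks, and C1-O3 breaks, which opens the ring at two places and parts the carbon dioxide from the isocyanate. C2-O3 rises to a double bond, and O6-C1 rises to a double bond. In the isocyanate, the neighbours of N4 are C8 and C2, and those of C2 are N4 and O3. By reaction energy is meant the difference between the separate, relaxed molecules of the two sides; one set of geometries, optimised at B3LYP-D3(BJ)/def2-SVP, serves both levels; the energies are electronic, in the gas phase. For this step the calculation gives a reaction energy of -38.7 kcal/mol at M06-2X/def2-TZVP and of -37.0 kcal/mol at ωB97M-V/def2-TZVP; the shift is +1.7 kcal/mol. Over 256 counted steps of this class, shifts run from +1.4 kcal/mol to +1.9 kcal/mol in eight cases of ten, with a median of +1.6 kcal/mol; this step, one of those counted, lies inside that span. Given a further step of the class, add 1.6 kcal/mol to its reaction energy at M06-2X/def2-TZVP to estimate the one at ωB97M-V/def2-TZVP, give or take 0.3 kcal/mol (how far that span reaches from its median); that margin is on the change of level alone. This step by the rule: -38.7 kcal/mol plus 1.6 kcal/mol comes to -37.1 kcal/mol; the calculation at ωB97M-V/def2-TZVP has -37.0 kcal/mol; the difference, 0.1 kcal/mol, is inside the margin.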